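Both paths start from the same two molecules. The first is `FC(F)[C:3]#[N+:4][S-:7]`, a unit of carbon, nitrogen and sulfur in a row, with a difluoromethyl group on C3 and N4 between C3 and S7. The second is `C[C:5]1=[CH:1]CCCC1=O`, a ketone in a six-membered ring. Its double bond joins C5, which carries the methyl group and stands next to the carbonyl carbon, to C1, which carries one hydrogen.

Both paths also share their outline. Two bonds form on each, C5-C1 drops to a single bond, and C3-N4 drops to a double bond. Each product holds a new five-membered ring with sulfur and nitrogen side by side, and this ring shares an edge with the six-membered ring.

The fork lies in which atom goes to which. Path 1 runs as `FC(F)[C:3]#[N+:4][S-:7].C[C:5]1=[CH:1]CCCC1=O>>C[C@@:5]12C(=O)CCC[C@@H:1]1[S:7][N:4]=[C:3]2C(F)F`: C3-C5 and S7-C1 form. In its product, `C[C@@:5]12C(=O)CCC[C@@H:1]1[S:7][N:4]=[C:3]2C(F)F`, C5 has four carbon neighbours, and sulfur stands on C1, the carbon that keeps its hydrogen. Path 2 runs as `FC(F)[C:3]#[N+:4][S-:7].C[C:5]1=[CH:1]CCCC1=O>>C[C@:5]12C(=O)CCC[C@H:1]1[C:3](C(F)F)=[N:4][S:7]2`: C3-C1 and S7-C5 form. In its product, `C[C@@:5]12[S:7][N:4]=[C:3](C(F)F)[C@@H:1]1CCCC2=O`, sulfur stands on C5, right beside the carbonyl carbon, and C3 is bonded to C1.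

In what comes, by bond order is meant the Wiberg bond order in the IAO basis, by charge the IAO charge, at B3LYP-D3(BJ)/def2-SVP. Three questions are open. How far have the new bonds come at each transition state? What barrier does each path have? What sets the two transition states apart?

Path 1 comes up for the first question. In the calculation, C3-C5 has made 27% of its change in bond order at the transition state of path 1, and S7-C1 has made 33% of its change in bond order.

Path 2 has its own pair of new bonds, C3-C1 and S7-C5. Here C3-C1 has made 28% of its change in bond order at the transition state of path 2, and S7-C5 has made 16% of its change in bond order. Placed along the reaction, the transition state is early in both paths.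

How high are the barriers, counted from the same two molecules? For all energies, the level is ωB97M-V/def2-TZVP//B3LYP-D3(BJ)/def2-SVP in the gas phase and the energies are given in electronic energy, unless something else is named; a barrier is counted from the separated molecules. Set side by side, the barrier in electronic energy above the separated molecules at ωB97M-V/def2-TZVP//B3LYP-D3(BJ)/def2-SVP in the gas phase on path 1, 3.5 kcal/mol, and that on path 2, 4.4 kcal/mol, are about the same. As a gap between the two saddle points, the barrier in electronic energy above the separated molecules at ωB97M-V/def2-TZVP//B3LYP-D3(BJ)/def2-SVP in the gas phase of path 2 and that of path 1 lie 0.9 kcal/mol apart, which counts as about the same.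

Which path does this single out? Path 1 and path 2 lie too close to name a winner.

What, then, of the transition states themselves? C3 takes part in a new bond on both paths, and its charge is the place to look. The charge on C3 at the transition state of path 1, 0.07 e, and that at the transition state of path 2, 0.05 e, are about the same.

S7 also forms a new bond on both paths. On path 1 the calculation has 0.08 e on S7 at the transition state of path 1. Path 2 has 0.06 e on S7 at the transition state of path 2.

C5 and C1 swap their partners between the paths. Path 1 shows -0.06 e on C5 at the transition state of path 1 and -0.10 e on C1. Path 2 shows -0.13 e on C1 at the transition state of path 2 and -0.01 e on C5.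

The two products differ in where sulfur stands. Seen from the product side, the reaction energy in electronic energy between the separate, relaxed molecules of the two sides at ωB97M-V/def2-TZVP//B3LYP-D3(BJ)/def2-SVP in the gas phase on path 1, -54.2 kcal/mol, is higher than that on path 2, -56.6 kcal/mol.

A second pair of barriers remains to be set beside the first. The barrier in electronic energy above the separated molecules at B3LYP-D3(BJ)/def2-SVP in the gas phase on path 2, -2.5 kcal/mol, is lower than that on path 1, -1.1 kcal/mol.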